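`[Pd+:4](<-[P:1](C)(C)c1ccccc1)([c:6]1nnc(SCC(=O)NS(=O)(=O)CCC)n1-c1c2c(c(C3CC3)cc1)cccc2)<-[OH:5][B-:3](O)([c:2]1cccs1)O`

Next to Pd4 stand a phosphine, a triazolyl ring held through C6, and the hydroxyl oxygen O5 of a borate, as drawn here: `[Pd+:4](<-[P:1](C)(C)c1ccccc1)([c:6]1nnc(SCC(=O)NS(=O)(=O)CCC)n1-c1c2c(c(C3CC3)cc1)cccc2)<-[OH:5][B-:3](O)([c:2]1cccs1)O>>[Pd:4]([c:6]1n(c(SCC(=O)NS(=O)(=O)CCC)nn1)-c1c2c(cccc2)c(C2CC2)cc1)(<-[P:1](C)(c1ccccc1)C)([c:2]1cccs1)<-[OH:5][B:3](O)O`

The step is the transmetalation of an aryl boronate to palladium. Pd4 carries dimethylphenylphosphine through P1. B3 holds the thienyl carbon C2, the oxygen O5 and two further hydroxyl groups. At the start C2 is bound to B3 and already reaches the fourth site on Pd4. C2 leaves B3 for Pd4. The neural network potential OrbMol v2 produced the coordinates and energies. The triazole ring carries a cyclopropylnaphthyl group on nitrogen and, through sulfur, a chain ending in an acyl sulfonamide. Only this step of the coupling was computed, starting from the bound boronate.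

A forecaster read the drawing alone. The forecaster took Pd4 for a cationic centre facing an anionic borate, a tight contact in which the charges balanced and the ring through Pd4, O5, B3 and C2 was already preorganised, with little reorganisation left to do. Palladium was pictured attacking the ipso carbon as an electrophile while boron turned from tetrahedral to planar on leaving. Thienyl seemed a very good migrating group, held weakly by the tetrahedral boron, and the forecaster therefore anticipated a low barrier that ring strain and the loss of charge stabilisation kept from vanishing. The saddle point was placed early to central, with the carbon-boron bond stretched moderately and the palladium-carbon bond already well advanced yet still longer than in the product. A strong metal-carbon bond and a neutral boric acid promised a gain, but thienyl opposite the phosphine and the lost charge separation were judged to cost energy, leaving a moderate exothermicity.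

The potential was trained to match ωB97M-V with def2-TZVPD. The calculation follows the transfer through the saddle point, and the geometry comes first. At the saddle point C2 stands opposite P1, and O5 opposite C6. Pd4-C2 stands at 2.15 Å in the transition structure, against 2.48 Å at the start and 2.04 Å at the end. The guess of 2.20 Å for the forming bond at the saddle point was 0.05 Å too long. C2-B3 is 1.64 Å at the start and 1.92 Å at the saddle point. The guess for the breaking bond at the saddle point, 1.90 Å, turned out 0.02 Å too short. The sum of the three oxygen-boron-oxygen angles at B3 goes from 330° at the start to 338° in the transition state and to 360° at the end. The angle C2-Pd4-O5 is 66° at the start, 77° at the saddle and 87° at the end.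

The phosphine, the triazolyl ring and the oxygen O5 all stay on Pd4 throughout the step, while the ring through Pd4, O5, B3 and C2 opens at the C2-B3 bond. Pd4-C6 passes from 1.97 Å at the start to 1.97 Å at the saddle and to 1.96 Å at the end. Pd4-P1 measures 2.28 Å at the saddle point, against 2.24 Å at the start and 2.35 Å at the end.

The energies follow. The zero is the starting form, in gas-phase electronic energy. The path passes through a saddle point 8.1 kcal/mol above the start. The path began from a single initial conformer. For the barrier the guess stood at 9.0 kcal/mol, 0.9 kcal/mol too high. The second minimum sits 8.2 kcal/mol below the first, and the path carries a barrier of 16.3 kcal/mol for the way back. The guess for end minus start, -12.0 kcal/mol, ended up 3.8 kcal/mol too low.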